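`CC(C)[N+:8]([BH-:1](C)C)=[CH2:3]>>CC(C)[N:8]([B:1](C)C)[CH3:3]`

`CC(=O)OC[N+:8]([BH-:1](C)C)=[CH2:3]>>CC(=O)OC[N:8]([B:1](C)C)[CH3:3]`

The two reactions shown share their class: either one, taken from left to right as drawn, is a hydride shift from boron to carbon in the Lewis adduct of a borane and an imine.

Both reactions share one reacting core of four atoms: B1, N8, C3 and H1. On the left-hand side of the isopropyl member and of the acetoxymethyl member alike, N8 carries a formal plus charge and is double-bonded to the methylene carbon C3. B1, with a formal minus charge, is bonded to N8 and holds two methyl groups and the hydrogen H1. On the right-hand side of each stands a neutral molecule: B1 has three neighbours, two methyl carbons and N8, and C3 is now a methyl group on N8. The right-hand side has one bond that the left-hand side lacks: H1-C3 forms. B1-H1 breaks, and C3-N8 drops to a single bond.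

The one group that is changed is the third substituent on N8. In the isopropyl member it is an isopropyl group, joined to N8 through its central carbon. In the acetoxymethyl member it is an acetoxymethyl group, joined to N8 through a methylene carbon that bears the oxygen of an acetate ester. On both sides of each reaction this group sits directly on N8, an atom whose bonds change.

For both members the reaction energy is taken between the reactant and the product, each at its lowest located minimum, right-hand side less left-hand side; the structures of reactants and products were optimised once, at B3LYP-D3(BJ)/def2-SVP, and both levels use them; the four reaction energies are electronic energies, computed for the gas phase; lower means more negative or less positive, and a lower member is named only where the two differ by more than 1.0 kcal/mol.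

At B3LYP/def2-SVP the reaction energy of the isopropyl member is -34.4 kcal/mol and that of the acetoxymethyl member -40.2 kcal/mol; the acetoxymethyl member's reaction energy is the lower of the two, by 5.8 kcal/mol.

At B3LYP-D3(BJ)/def2-SVP the isopropyl member shows a reaction energy of -33.7 kcal/mol, the acetoxymethyl member one of -39.8 kcal/mol; the difference comes to 6.1 kcal/mol, and the lower value belongs to the acetoxymethyl member.

Subtracting the isopropyl member's reaction energy from the acetoxymethyl member's gives the energy of a formal exchange: the acetoxymethyl member's reaction forwards, the isopropyl member's backwards.

The isopropyl member's reaction energy shifts by +0.7 kcal/mol between B3LYP/def2-SVP and B3LYP-D3(BJ)/def2-SVP; the acetoxymethyl member's shifts by +0.4 kcal/mol; with its sign, the difference is -5.8 kcal/mol before and -6.1 kcal/mol after the change, 0.3 kcal/mol apart.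

Within the class (115 counted pairs from 80 reactions), by size, reaction energies shift by 0.4 kcal/mol in the median and differences change by 0.3 kcal/mol; eight in ten differences change by no more than 0.6 kcal/mol; a lower member is named at B3LYP/def2-SVP in 78 pairs; at B3LYP-D3(BJ)/def2-SVP that member stays lower in 73, gives way in none, and the call is too close in 5; that count includes this pair.

On a further pair from this class, the difference at B3LYP/def2-SVP is kept as the estimate at B3LYP-D3(BJ)/def2-SVP, with 0.6 kcal/mol either way covering eight cases out of ten; of the 78 ranked pairs the ranking survives in 73; single reaction energies are shifted more, but less than twice as much: 0.4 kcal/mol against 0.3 kcal/mol in the median; agreement between the two settings is counted; the accuracy of either level is a separate matter.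

For this pair the rule is off by 0.3 kcal/mol, a miss within the 0.6 kcal/mol that covers eight pairs in ten; at B3LYP/def2-SVP as at B3LYP-D3(BJ)/def2-SVP, the lower reaction energy belongs to the acetoxymethyl member.

How often such an estimate holds was counted on some computed cases of the class; for further cases it may hold less often.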